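In `C/[CH:1]=[N:9]\N.[H]/N=[CH:7]/[N:6](C)O>>[H]/N=[CH:7]/[C@H:1](C)[N:9](N)[N:6](C)O`, C1 carries a methyl group and is doubly bonded to N9, which carries an amino group. In the other partner, C7 is doubly bonded to an unlabelled nitrogen bearing a hydrogen and singly bonded to N6, which carries a methyl group and a hydroxy group. As drawn, C7-C1 forms, N6-N9 forms and N6-C7 breaks, while C1-N9 drops to a single bond. At the transition state the reacting atoms form a ring of four atoms.

From the structures one would expect the amino group on N9 to push electron density onto C1 and make it the nucleophilic carbon. The forecaster reasoned that C7, set between two nitrogens, should be the electrophilic centre and that attack of C1 on C7 would come first. N6 should serve as a reasonable leaving group, and the nitrogen doubly bonded to C7 could accept the electron pair left behind. As the carbon-carbon bond grew, N6-C7 would weaken and N6 would then swing onto N9, so N6-C7 should change before N6-N9. The forecaster reasoned that a carbon-nitrogen bond must break during a four-centre nitrogen shift and that a nitrogen-nitrogen bond is only a modest gain, so it expected a barrier above those of typical additions. The transition state was expected to be late. The path should run in two stages: the carbon-carbon bond would complete and N6 would leave C7, then N6 would close onto N9.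

Turning to the calculation, unless something else is named, an energy here is an electronic energy at B3LYP-D3(BJ)/def2-SVP in the gas phase, and a barrier is counted from the complex of the two partners. The bond orders are of Wiberg's kind, in the IAO basis. For the bonds at C7, at 1% of the stretch of the path in which the bonds change the electronic energy at B3LYP-D3(BJ)/def2-SVP in the gas phase is 30.7 kcal/mol above the complex of the two partners, with C7-C1 at 2.33 Å (bond order 0.07), N6-N9 at 2.42 Å (0.01), N6-C7 at 1.40 Å (1.07).

Where does the transition state lie? The transition state comes at 42% of the stretch of the path in which the bonds change. Its height comes out as a barrier of 74.9 kcal/mol in electronic energy above the complex of the two partners at ωB97M-V/def2-TZVP//B3LYP-D3(BJ)/def2-SVP in the gas phase, beside a barrier of 72.3 kcal/mol in electronic energy above the complex of the two partners at B3LYP-D3(BJ)/def2-SVP in the gas phase. The blind forecast of 38.0 kcal/mol for the barrier in electronic energy above the complex of the two partners at B3LYP-D3(BJ)/def2-SVP in the gas phase lies 34.3 kcal/mol under the calculated value. On position, the blind forecast that the transition state would be late does not hold: judged by how far the bond changes have come at the transition state, 57% on average (under 40% early, over 60% late), the transition state is central; the per cent of the stretch says where it lies on the way, which is another measure.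

Do the bonds change together or one after the other? Along the path C7-C1 changes before N6-N9, and along the path C7-C1 changes before N6-C7. The blind forecast that N6-C7 would change before N6-N9 along the path stays open: the calculation does not settle it. The forecast that the path would run in two stages does not hold: the path runs in one stage.

For the bond N6-N9, at 100% of the stretch of the path in which the bonds change the electronic energy at B3LYP-D3(BJ)/def2-SVP in the gas phase is 37.3 kcal/mol above the complex of the two partners, with C7-C1 at 1.52 Å (bond order 0.97), N6-N9 at 1.50 Å (0.89), N6-C7 at 2.25 Å (0.09). The point at 100% of that stretch is not the path's end: its energy stands 16.1 kcal/mol above the minimum at the product end of the path. The calculation gives a 21.2 kcal/mol reaction energy in electronic energy between the minima at the two ends of the path at B3LYP-D3(BJ)/def2-SVP in the gas phase.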